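Five bonds change in `CC(C)(C)[C:8](C(=[OH+])/[CH:9]=[CH:4]/F)=[CH2:5]>>CC(C)(C)[C+:8]1C(O)=[CH:9][C@@H:4](F)[CH2:5]1`: C5-C4, C5-C8, C9-C4, the carbonyl C-O bond and the bond from the carbonyl carbon to C9. As drawn, from left to right, this step is a Nazarov cyclisation.

One bond has to be made, C5-C4, and nothing is broken outright. The reactant is an open-chain ketone with a proton on its oxygen, and the positive charge is drawn on that oxygen. The carbonyl carbon carries two alkene arms. In one arm, C9 is joined to the carbonyl carbon and bears one hydrogen. C9 is double-bonded to C4, the end of that arm, which bears one hydrogen and the fluorine atom. In the other arm, C8 is joined to the carbonyl carbon and carries the tert-butyl group. C8 is double-bonded to C5, a methylene end with two hydrogens and no other substituent. The two arm ends, C4 and C5, are separated along the chain by three atoms: C9, the carbonyl carbon and C8.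

C5-C4 forms and closes a five-membered carbon ring. C5-C8 drops to a single bond, and C9-C4 drops to a single bond in the same step. No hydrogen moves from one atom to another. What is new in the product is the ring itself, with a stereocentre at C4, which keeps its fluorine atom. The former carbonyl carbon now bears a hydroxyl group and a double bond to C9, and the positive charge is drawn on C8, next to the tert-butyl group.

Gas phase, electronic energies, barriers from the reactant at its lowest located minimum; the geometries come from B3LYP-D3(BJ)/def2-SVP. At B3LYP-D3(BJ)/def2-SVP this step's barrier is 16.3 kcal/mol, at ωB97M-V/def2-TZVP 14.9 kcal/mol: a move by -1.4 kcal/mol. That move has a median of -1.3 kcal/mol in its class (73 steps computed alike) and runs from -3.7 kcal/mol to +0.2 kcal/mol in eight of ten: this step lies inside that span. In eight of ten or more of these steps the class's median, added to the barrier at B3LYP-D3(BJ)/def2-SVP, gave the barrier at ωB97M-V/def2-TZVP to within 2.4 kcal/mol: on a next step of the class computed alike allow for that much. For this step the sum is 15.0 kcal/mol and the barrier at ωB97M-V/def2-TZVP 14.9 kcal/mol: 0.1 kcal/mol apart, within the allowance; without the median added the miss is 1.4 kcal/mol; this step is itself among the 73 steps counted.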